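Student: If this molecule gives up a hydrogen molecule in one step, which bonds change, and how high is the hill?

Let us read the drawn structures before anything else. The reactant is `C/C(N)=C(/C)CO`, with labels `C/[C:4](=[C:5](\N)[CH3:8])[CH2:7]O`. It has one carbon-carbon double bond, C5-C4. C4 bears a methyl group and the carbon C7. C7 bears a hydroxyl group and the hydrogen H7. C5 bears an amino group and the methyl carbon C8, and H8 is one of the hydrogens on C8. The two hydrogens that leave thus sit on the two carbons that flank the double bond.

The products are `[CH2:8]=[C:5](N)/[C:4](C)=[CH:7]/O` and `[H][H]`. C7-H7 breaks, C8-H8 breaks, and H7-H8 forms. In the carbon chain, C7-C4 rises to a double bond, C5-C4 drops to a single bond, and C8-C5 rises to a double bond. The reacting atoms H7, C7, C4, C5, C8 and H8 form a ring of six atoms in the transition state.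

What would one expect from the structures alone? The forecaster reasoned that loss of a single hydrogen atom would leave a costly radical pair, so it expected one transition state and no intermediate. The forecaster argued that two strong bonds from carbon to hydrogen would have to loosen before the new bond between the hydrogens could pay much back, so the barrier should be costly. It thought that the hydroxyl group on C7 and the amino group on C5 would ease that cost somewhat. The forecaster judged the bond from C7 to H7 to be the weaker and more polarizable of the two breaking bonds. It therefore expected this bond to change before the bond between the two hydrogens would. The forecaster assumed that the reaction would cost energy overall, so the transition state should resemble the diene and a hydrogen molecule.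

Two conventions come before the path. For the energies, barriers are counted from the minimum at the reactant end of the path; unless something else is named they are given in electronic energy, in the gas phase, at B3LYP-D3(BJ)/def2-SVP. For the bonds, charges are IAO charges and bond orders are Wiberg bond orders in the IAO basis.

Now we walk from the reactant end. Look at the distance between the two hydrogens and at their bonds to carbon: at 5% of the stretch of the path in which the bonds change the electronic energy at B3LYP-D3(BJ)/def2-SVP in the gas phase is 22.0 kcal/mol above the minimum at the reactant end of the path, with H7-H8 at 1.55 Å (bond order 0.04), C7-H7 at 1.27 Å (0.84), C8-H8 at 1.14 Å (0.89).

Where does the top of the hill lie? The calculation finds that the transition state comes at 44% of the stretch of the path in which the bonds change. On its position, the blind forecast that the transition state would be late does not hold: judged by how far the bond changes have come, the transition state is central.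

How high is it? The calculation gives a 55.3 kcal/mol barrier in electronic energy above the minimum at the reactant end of the path at B3LYP-D3(BJ)/def2-SVP in the gas phase. A second level on the same geometry gives a 63.9 kcal/mol barrier in electronic energy above the minimum at the reactant end of the path at ωB97M-V/def2-TZVP//B3LYP-D3(BJ)/def2-SVP in the gas phase. As for the height, the blind forecast of 62.0 kcal/mol for the barrier in electronic energy above the minimum at the reactant end of the path at B3LYP-D3(BJ)/def2-SVP in the gas phase came out 6.7 kcal/mol too high.

Next, look again at the two hydrogens and at their distances to carbon, this time near the product end of the path: at 95% of the stretch of the path in which the bonds change the electronic energy at B3LYP-D3(BJ)/def2-SVP in the gas phase is 41.3 kcal/mol above the minimum at the reactant end of the path, with H7-H8 at 0.80 Å (bond order 0.90), C7-H7 at 2.25 Å (0.04), C8-H8 at 1.99 Å (0.08).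

Do the bonds change one after the other? Here the calculation says that C7-H7 is half changed at 34% of the stretch of the path in which the bonds change, and that H7-H8 is half changed at 42% of that stretch. On the sequence, the blind forecast that C7-H7 would change before H7-H8 along the path has the numbers leaning for it: they put C7-H7 ahead, though not by enough on every measure for a firm call.

On the shape of the path, the forecast that the path would run in one stage holds: along the path the bonds change in one stage.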